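`C1CCC([C@@H:8]([CH:7]=[CH2:1])[S:5][C:6]#[N:2])C1>>C1CCC(/[CH:8]=[CH:7]/[CH2:1][N:2]=[C:6]=[S:5])C1`

`c1cc([C@H:8]([CH:7]=[CH2:1])[S:5][C:6]#[N:2])ccn1>>c1cc(/[CH:8]=[CH:7]/[CH2:1][N:2]=[C:6]=[S:5])ccn1`

The two reactions shown share their class: either one, taken from left to right as drawn, is a [3,3]-sigmatropic rearrangement of an allylic cyanate or thiocyanate to an isocyanate or isothiocyanate.

The cyclopentyl member and the 4-pyridyl member share the same labelled reacting atoms. On each left-hand side stands an allylic thiocyanate: N2 is triply bonded to C6, C6 is singly bonded to S5, and S5 is attached to C8. C8 also carries C7, which is double-bonded to the terminal methylene carbon C1. On each right-hand side stands an allylic isothiocyanate, in which a chain through N2, C6 and S5 hangs from C1. The new bond is N2-C1, which forms, and S5-C8 breaks. C6-S5 rises to a double bond, C8-C7 rises to a double bond, and C7-C1 drops to a single bond. N2-C6 is drawn as a triple bond on the left-hand side and as a double bond on the right-hand side. The one changed group is the substituent on C8: a saturated five-membered carbon ring in the cyclopentyl member, and a pyridine ring joined through the carbon opposite its nitrogen in the 4-pyridyl member. On both sides this group sits directly on C8, an atom whose bonds change, and two bonds from C1.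

What is compared throughout is the reaction energy at B3LYP-D3(BJ)/def2-SVP in the gas phase; the structures of reactants and products were optimised once, at B3LYP-D3(BJ)/def2-SVP, and their harmonic frequencies come from that level too; one definition serves both members: right-hand side less left-hand side, taken between the reactant and the product, each at its lowest located minimum; reaction energies are ranked with their signs, the more negative being the lower, and not ranked at 1.0 kcal/mol or less apart; in the zero-point-corrected energy each molecule's electronic energy is raised by the zero-point energy of its harmonic vibrations. The cyclopentyl member's reaction energy in electronic energy amounts to -12.3 kcal/mol, the 4-pyridyl member's to -16.5 kcal/mol; the 4-pyridyl member's reaction energy is the lower of the two, by 4.2 kcal/mol. In the zero-point-corrected energy, -11.3 kcal/mol is computed as the reaction energy of the cyclopentyl member, -15.1 kcal/mol as that of the 4-pyridyl member: a difference of 3.8 kcal/mol, and the 4-pyridyl member lies lower. The difference, the 4-pyridyl member's reaction energy less the cyclopentyl member's, is itself a reaction energy: that of a formal exchange, the 4-pyridyl member's reaction run forwards and the cyclopentyl member's run backwards. As the kind of energy changes, the cyclopentyl member's reaction energy shifts by +1.0 kcal/mol, the 4-pyridyl member's by +1.4 kcal/mol; with its sign, the difference is -4.2 kcal/mol before and -3.8 kcal/mol after the change, 0.4 kcal/mol apart. Within the class (205 counted pairs from 147 reactions), by size, reaction energies shift by 0.4 kcal/mol in the median and differences change by 0.2 kcal/mol; eight in ten differences change by no more than 0.4 kcal/mol; ranking is possible in electronic energy for 151 pairs: in the zero-point-corrected energy the ranking comes out the same in 148, opposite in none, too close to call in 3; that count includes this pair. Looking ahead to the next pair of this class, carry the difference in electronic energy over unchanged; eight times out of ten the difference in the zero-point-corrected energy lies within 0.4 kcal/mol of that; of the 151 ranked pairs the ranking survives in 148; one reaction energy alone shifts by 0.4 kcal/mol in the median, at least double the 0.2 kcal/mol of a difference; what is measured is the change of the kind of energy, not the error of the harmonic treatment. In this pair the difference changes by 0.4 kcal/mol, within the rule's 0.4 kcal/mol; the ranking is the same both times: the 4-pyridyl member lies lower in electronic energy and in the zero-point-corrected energy.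

How often such an estimate holds was counted on some computed cases of the class; for further cases it may hold less often.

On the same geometries the more reliable ωB97M-V/def2-TZVP gives electronic reaction energies of -4.4 kcal/mol for the cyclopentyl member and -7.4 kcal/mol for the 4-pyridyl member.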